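What changes at the labelled atoms in `C[Si:6](C)(C)[C:9](c1ccoc1)=[O:4]>>C[Si:6](C)(C)[O:4][C:9]c1ccoc1`, and what barrier does the step have? On the left, C9 is the carbon of a carbonyl group: it holds O4 by a double bond and has two other neighbours. One neighbour is Si6, which carries three methyl groups, so a trimethylsilyl group sits directly on the carbonyl carbon. The other neighbour is a carbon of a furan ring. The furan ring has five ring atoms, four carbons and one oxygen. The ring carbon that holds the carbonyl group is not bonded to the ring oxygen; one ring carbon stands between them. The other three ring carbons each carry one hydrogen. O4 bears C9 and nothing else. Both structures are drawn neutral.

The step drawn here, read from left to right, is a 1,2-shift of silicon from carbon to oxygen in an acylsilane.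

Three bonds change, all among Si6, C9 and O4. Si6-O4 forms, a new bond between the silicon and the carbonyl oxygen. Si6-C9 breaks, which takes the silyl group off C9. C9-O4 drops to a single bond. The three methyl groups stay on Si6 and the furan ring stays on C9. In the product O4 bridges Si6 and C9, and C9 is a carbene carbon with two bonds as drawn: one to O4, one to the furan ring.

Both barriers count from the reactant at its lowest located minimum, at B3LYP-D3(BJ)/def2-SVP in the gas phase, with geometries and harmonic frequencies of that level; in this class one molecule passes through the saddle point. The energy that vibrations keep at absolute zero, the zero-point energy, differs between starting point and saddle point: that difference is added. This reaction's barrier: 36.2 kcal/mol in electronic energy, 35.2 kcal/mol with zero-point energy; the correction is -1.0 kcal/mol. Over 81 counted reactions of the class: a median of -0.7 kcal/mol, -1.1 kcal/mol to -0.4 kcal/mol for four in five. For a further reaction of the class: its electronic barrier less 0.7 kcal/mol, margin 0.4 kcal/mol: enough in at least four of five counted reactions. What the median correction gives here, 35.5 kcal/mol, misses the computed 35.2 kcal/mol by 0.3 kcal/mol: inside the margin.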